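Take `[CH3:6][OH:4].C/[CH:9]=[N:1]/c1ccc(F)cc1>>[CH2:6]=[O:4].C[CH2:9][NH:1]c1ccc(F)cc1` and look first at what sits on the reacting atoms. In methanol, C6 carries H6 and O4, and O4 carries H4. In the imine, C9 carries a methyl group, and N1 carries a phenyl ring with fluorine opposite the nitrogen.

What has to change? The bonds H6-C6 and O4-H4 break, while H6-C9 and H4-N1 form. C6-O4 rises to a double bond, and C9-N1 drops to a single bond. The step drawn here, read from left to right, is an uncatalysed transfer of two hydrogens from an alcohol to an imine.

How high should that climb be? The forecaster reasoned that the fluorophenyl group would pull density from N1 and make C9 the electrophilic end. The forecaster judged methanol to be a poor hydride source with a strong carbon-hydrogen bond and nothing on C6 to help. It reasoned that a neutral alcohol would be a weak proton source toward a weakly basic nitrogen. Both charge separations in the cyclic arrangement should be poorly stabilised, and the twisting centres should add a geometric cost.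

And the whole step? The forecaster reasoned that turning methanol into formaldehyde would cost energy, and it reasoned that saturating the imine would pay back a comparable amount. The two should nearly cancel and leave the step slightly uphill.

Now you can turn to the calculation. The level is ωB97M-V/def2-TZVP//B3LYP-D3(BJ)/def2-SVP in the gas phase and the energies are given in electronic energy, unless something else is named; a barrier is counted from the separated molecules.

So how high is the saddle point? The calculation gives a 29.7 kcal/mol barrier in electronic energy above the separated molecules at ωB97M-V/def2-TZVP//B3LYP-D3(BJ)/def2-SVP in the gas phase. The blind forecast of 40.0 kcal/mol for the barrier in electronic energy above the separated molecules at ωB97M-V/def2-TZVP//B3LYP-D3(BJ)/def2-SVP in the gas phase was 10.3 kcal/mol too high.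

What happens if you keep the geometries and change the method? On the geometries optimised at B3LYP-D3(BJ)/def2-SVP, the saddle point's and those of the minima on both sides, the barrier in electronic energy above the separated molecules in the gas phase comes to 18.5 kcal/mol at B3LYP-D3(BJ)/def2-SVP, 21.0 kcal/mol at B3LYP-D3(BJ)/6-31G(d), 22.9 kcal/mol at ωB97X-D/def2-SVP, 28.0 kcal/mol at ωB97X-D/def2-TZVP and 29.7 kcal/mol at ωB97M-V/def2-TZVP.

Now compare each method with the one that produced the geometries. Going from B3LYP-D3(BJ)/def2-SVP to B3LYP-D3(BJ)/6-31G(d)//B3LYP-D3(BJ)/def2-SVP, in electronic energy in the gas phase, raises the barrier, counted from the separated molecules, by 2.5 kcal/mol. The second comparison has the same starting point: going from B3LYP-D3(BJ)/def2-SVP to ωB97X-D/def2-SVP//B3LYP-D3(BJ)/def2-SVP, in electronic energy in the gas phase, raises the barrier, counted from the separated molecules, by 4.4 kcal/mol. The third has it too: going from B3LYP-D3(BJ)/def2-SVP to ωB97X-D/def2-TZVP//B3LYP-D3(BJ)/def2-SVP, in electronic energy in the gas phase, raises the barrier, counted from the separated molecules, by 9.5 kcal/mol.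

Where does the step lead? The path ends with a reaction energy in electronic energy between the minima at the two ends of the path at ωB97M-V/def2-TZVP//B3LYP-D3(BJ)/def2-SVP in the gas phase that comes to 1.5 kcal/mol. The same path shows a reaction energy in electronic energy between the minima at the two ends of the path at B3LYP-D3(BJ)/def2-SVP in the gas phase that comes to 1.9 kcal/mol. The calculation adds a reaction energy in electronic energy between the separate, relaxed molecules of the two sides at ωB97M-V/def2-TZVP//B3LYP-D3(BJ)/def2-SVP in the gas phase that comes to -0.7 kcal/mol. The blind forecast of 3.0 kcal/mol for the reaction energy in electronic energy between the separate, relaxed molecules of the two sides at ωB97M-V/def2-TZVP//B3LYP-D3(BJ)/def2-SVP in the gas phase was 3.7 kcal/mol too high.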